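Here is the step behind your question, what it costs to cross: `[Pd+:5]<-1<-2(<-[P:6](CCC[P:1]2(c2ccccc2)c2ccccc2)(c2ccccc2)c2ccccc2)([c:3]2nc(-c3[nH]cc(n3)C#N)[nH]c2Br)<-[CH2:2]=[CH2:4]1>>[Pd+:5]<-1<-2([CH2:4][CH2:2][c:3]32c(Br)[nH]c(n3)-c2nc(C#N)c[nH]2)<-[P:1](c2ccccc2)(CCC[P:6]1(c1ccccc1)c1ccccc1)c1ccccc1`. Walk along the drawing with me, beginning at the cyano group, which sits on an imidazole ring. That ring is bonded to a second imidazole ring, which carries bromine on the carbon beside C3, and C3 is bonded to Pd5. Also on Pd5 sit the alkene carbons C2 and C4 and the phosphorus atoms P1 and P6. At the start Pd5 bears bis(diphenylphosphino)propane. The complex holds a single positive charge overall, and no counterion was included. The step is the shift of an aryl carbon from cationic palladium to a bound alkene. As drawn, C3-C2 forms, Pd5-C2 breaks and Pd5-C3 loosens. The source of both energies and geometries is OrbMol v2, which is a neural network potential. On Pd5, C3 lies opposite P6 at the start and C4 opposite P1 at the end; forms with the ligands rearranged were not examined. C3 stays on Pd5 at the end in a looser hold, drawn as an arrow.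

The forecaster was given the structures, the type of step, the method and a remark on the start, and no number. It pictured a cationic centre whose wide chelate bite crowded the coordination plane, with the phenyl rings pressing on the alkene and the heteroaryl ring and helping to close the angle between C3 and C2. It took an aryl carbon for an easy migrant, its pi system keeping touch with the metal while the new bond formed. It counted the imidazole type as a good migrating group, even with some density withdrawn by the bromine and the cyano-bearing ring. The bromine added a little strain, it reasoned, which insertion relieved as the ring twisted out of the plane, and together these pointed to a moderate barrier. It then weighed the metal-alkene bond and the alkene pi bond against a new carbon-carbon sigma bond and a metal-alkyl bond, and it judged the step clearly exothermic, though held back by the weakly kept ipso carbon. It placed the saddle point early to central, with the ring still on the metal through its pi face.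

Now to your answer. OrbMol v2 aims to copy ωB97M-V/def2-TZVPD, and a small network taught at that level on similar steps corrected its electronic energies. The alkene starts near the plane of the other ligands, so no turn from an upright form is in the barrier. The scale is gas-phase electronic energy, from the first minimum. The step climbs over a barrier that comes to 7.7 kcal/mol. The barrier is that of a single starting conformer. The step ends 17.0 kcal/mol below its start. The same profile gives a barrier that comes to 24.7 kcal/mol for the way back. On the barrier the forecaster offered 15.0 kcal/mol, which is 7.3 kcal/mol too high. For end minus start the forecast came to -12.0 kcal/mol, 5.0 kcal/mol too high.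

Turn now to the geometry, taken along the step. At the outset C3-C2 is 2.62 Å, at the top 2.00 Å, at the finish 1.50 Å. On C3-C2 at the saddle point the forecaster named 2.02 Å, which is 0.02 Å too long. Pd5-C3 moves from 2.03 Å at the outset to 2.10 Å at the top. For Pd5-C3 in the transition structure the guess stood at 2.12 Å, 0.02 Å too long. Next comes the alkene. At the outset Pd5-C2 is 2.36 Å, at the top 2.38 Å, at the finish 2.70 Å. At the top Pd5-C4 is 2.13 Å, at the finish 2.06 Å. At the outset C4-C2 is 1.35 Å, at the top 1.42 Å, at the finish 1.52 Å. At the outset the angle C3-Pd5-C4 is 105°, at the top 89°. The phosphorus atoms finish our walk. Pd5-P6 reads 2.30 Å at the top, against 2.38 Å at the outset and 2.23 Å at the finish. Pd5-P1 is 2.30 Å at the outset, 2.32 Å at the top and 2.39 Å at the finish.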